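On the board we have an allyl aryl ether: a benzene ring bearing an allyloxy group, with a methyl ester on the ring carbon next door. Here is the whole reaction with its labels: `COC(=O)c1c[cH:4][cH:9][cH:10][c:6]1[O:11][CH2:2][CH:3]=[CH2:5]>>COC(=O)C1=C[CH:4]=[CH:9][C@H:10]([CH2:5][CH:3]=[CH2:2])[C:6]1=[O:11]`. The product as drawn is a six-membered ring ketone, a cyclohexadienone, with the allyl group on a ring carbon beside the carbonyl. One bond forms, C10-C5, and one bond breaks, O11-C2.

Bond by bond, the Wiberg order (IAO basis, at B3LYP-D3(BJ)/def2-SVP) at the reactant end of the path, then at the transition state, then at the product end: C10-C5 0.00, 0.34, 0.93; O11-C2 0.94, 0.22, 0.00; C6-O11 1.09, 1.51, 1.82; C2-C3 1.02, 1.55, 1.97; C10-C6 1.36, 1.16, 0.96; C3-C5 1.97, 1.42, 1.03; C10-C9 1.44, 1.29, 1.03; C9-C4 1.42, 1.55, 1.78.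

O11-C2 is the bond from the ether oxygen to the methylene carbon of the allyl group, and C10-C5 joins the unsubstituted ring carbon next to the oxygen-bearing carbon with the terminal carbon of the allyl group. At the saddle point, which has a boat shape, of the bonds that form or break, O11-C2, which breaks, has come furthest at the transition state, 77% of its change in bond order, and C10-C5, which forms, least, 37%.

The IAO charges on the labelled atoms, at B3LYP-D3(BJ)/def2-SVP, in e, again at the reactant end of the path, the transition state and the product end: C10 -0.20, -0.16, -0.16; C6 0.22, 0.29, 0.36; O11 -0.31, -0.45, -0.40; C2 -0.04, -0.16, -0.29; C3 -0.13, -0.15, -0.12; C5 -0.28, -0.20, -0.22; C9 -0.11, -0.12, -0.09; C4 -0.16, -0.16, -0.16.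

O11 is the ether oxygen of the reactant, held between the ring carbon C6 and the allyl methylene C2, and it is the carbonyl oxygen of the dienone on the product side. We read from the computed charges that among the labelled atoms O11 has become more negative by 0.14 e on the way to the transition state, more than any other.

Reactant end of the path, transition state, product end: in that order, the sum of the Wiberg orders of the changing bonds that end at one atom: O11 (O11-C2 and C6-O11): 2.03, 1.73, 1.82, the transition state's neither the lowest nor the highest of the three by as much as 0.10.

For this allyl transfer from oxygen to ring carbon the calculation gives a barrier of 44.3 kcal/mol in electronic energy above the reactant at its lowest located minimum at ωB97M-V/def2-TZVP//B3LYP-D3(BJ)/def2-SVP in the gas phase.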